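`CCC[C:9]#[N+:8][S-:1].C[C:4](CC#N)=[CH2:3]>>CCC[C:9]1=[N:8][S:1][C@@:4](C)(CC#N)[CH2:3]1`

`CCC[C:9]#[N+:8][S-:1].C[C:4](C)=[CH2:3]>>CCC[C:9]1=[N:8][S:1][C:4](C)(C)[CH2:3]1`

Each of the two reactions drawn here, read from left to right, is a 1,3-dipolar cycloaddition of a nitrile sulfide to an alkene.

What stays the same in both reactions is the nitrile sulfide: a propyl group on C9, a triple bond from C9 to N8, and S1 on N8, with a formal positive charge on N8 and a formal negative charge on S1. The alkene partner is also built alike at its reacting end: an unsubstituted methylene carbon, C3, doubly bonded to C4, and one methyl group on C4. In the cyanomethyl member and the methyl member alike, two bonds form, C9-C3 and S1-C4. C9-N8 drops to a double bond, and C3-C4 drops to a single bond. The one group that is changed stands on C4, an atom that gains a bond: the cyanomethyl member carries a cyanomethyl group there, and the methyl member carries a second methyl group. One methylene carbon separates the cyano group from C4, and the cyano group takes no part in the bond changes as drawn. Each product is a neutral five-membered ring of S1, N8, C9, C3 and C4, with the propyl group on C9 and a double bond between C9 and N8. In the cyanomethyl member's product, C4 is a stereocentre, drawn as a single configuration; in the methyl member's product, C4 bears two identical methyl groups.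

The kind of energy and the level stay the same throughout: electronic energy, at B3LYP-D3(BJ)/def2-SVP; which barrier is the lower is said only for gaps over 1.0 kcal/mol; no structure is optimised anew in the solvent model: the geometries are the gas-phase ones; both members' barriers are counted from the separated molecules.

For the cyanomethyl member the barrier in the gas phase is 3.0 kcal/mol, for the methyl member it is 6.0 kcal/mol; the gap is 3.0 kcal/mol, and the lower barrier is the cyanomethyl member's.

In a conductor-like polarizable continuum model of acetonitrile one finds a barrier of 7.1 kcal/mol for the cyanomethyl member and of 8.8 kcal/mol for the methyl member, a gap of 1.7 kcal/mol with the cyanomethyl member as the lower.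

The barriers move by +4.1 kcal/mol for the cyanomethyl member and by +2.8 kcal/mol for the methyl member between the gas phase and the conductor-like model of acetonitrile; taken as the methyl member's barrier less the cyanomethyl member's, the gap is +3.0 kcal/mol in the gas phase and +1.7 kcal/mol in the conductor-like model of acetonitrile, a move of 1.3 kcal/mol.

With 522 pairs of 364 reactions of this class counted, a barrier's move has a median size of 2.9 kcal/mol, a gap's move one of 0.6 kcal/mol, and eight of ten gaps move by no more than 1.2 kcal/mol; among the 284 pairs with a called gap in the gas phase the order is the same in the conductor-like model of acetonitrile for 235, the other way round for 1 and too close to call for 48; the count holds this pair too.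

For a further pair of this class, the gap in the gas phase stands for the gap in the conductor-like model of acetonitrile, give or take 1.2 kcal/mol in eight cases of ten; the barriers themselves move at least twice as far: 2.9 kcal/mol in the median against 0.6 kcal/mol; none of these numbers says how accurate the continuum model is.

Here the gap moves by 1.3 kcal/mol and so lies beyond the 1.2 kcal/mol that eight of ten keep; and the order stands: the lower barrier is the cyanomethyl member's in the gas phase and in the conductor-like model of acetonitrile.

How often such an estimate holds was counted on some computed cases of the class; for further cases it may hold less often.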